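Look at the reaction as drawn, `C[C:9](=[CH2:5])[O:8][CH2:3]/[CH:6]=[CH:1]/C1CCCC1>>C[C:9]([CH2:5][C@H:1](C1CCCC1)[CH:6]=[CH2:3])=[O:8]`, and ask what sits on the atoms that react. A methyl group sits on C9 and a cyclopentyl ring sits on C1. C5 and C3 each carry two hydrogens, C6 carries one, and O8 carries nothing beyond its two carbons. The step drawn here, read from left to right, is a Claisen-type [3,3]-sigmatropic rearrangement of an allyl vinyl or allyl aryl ether, sulfide or amine.

What is the reactant, then? You are looking at an ether. O8 joins two carbons: C9, which holds a double bond to the methylene end C5, and C3, a methylene carbon bonded to C6. C6 and C1 share the second double bond of the molecule, drawn trans, and each of them bears one hydrogen. The cyclopentyl group is a ring of five carbons, and none of its bonds change.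

Which bonds do change? The new bond C5-C1 forms, joining the two ends of the chain, and O8-C3 breaks. C9-O8 rises to a double bond, and C5-C9 drops to a single bond. At the other end of the chain, C3-C6 rises to a double bond and C6-C1 drops to a single bond. And at the saddle point? In the calculation, the reacting atoms form a ring of six atoms, in the shape of a boat.

What is new in the product, `[CH2:3]=[CH:6][C@H:1]([CH2:5][C:9](C)=[O:8])C1CCCC1`? You now have a methyl ketone, with C9 bearing the methyl group, the carbonyl oxygen O8 and C5. C1 is a stereocentre, drawn with one configuration, and it bears a hydrogen, the cyclopentyl ring, C5 and the vinyl group made of C6 and C3.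

The geometries come from B3LYP-D3(BJ)/def2-SVP; the barriers, electronic energies in the gas phase, count from the reactant at its lowest located minimum. From B3LYP/def2-SVP to B3LYP-D3(BJ)/def2-SVP this step's barrier goes from 34.6 kcal/mol to 29.2 kcal/mol: by -5.4 kcal/mol. That move has a median of -3.3 kcal/mol in its class (2,091 steps computed alike) and runs from -5.2 kcal/mol to -1.6 kcal/mol in eight of ten: this step lies under the lower end of that span. What to allow for on a next step of this class computed alike: 1.9 kcal/mol around the barrier at B3LYP/def2-SVP with the class's median added, as in eight of ten or more of these steps. On this step itself 34.6 kcal/mol with the median added gives 31.3 kcal/mol, 2.1 kcal/mol from the 29.2 kcal/mol at B3LYP-D3(BJ)/def2-SVP: outside that allowance.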